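The case under discussion: `COC(=O)[CH2:2][CH2:7][Se@@:5](C)=[O:9]>>COC(=O)[CH:2]=[CH2:7].C[Se:5][OH:9]` and `CO[CH2:2][CH2:7][Se@@:5](C)=[O:9]>>CO[CH:2]=[CH2:7].C[Se:5][OH:9]`.

One class holds both reactions shown: taken from left to right as drawn, either one is a selenoxide syn elimination.

The single change between the two structures lies in the group on Se5: at C2 of that group, the 2-(methoxycarbonyl)ethyl member carries a methoxycarbonyl group, joined through its carbonyl carbon, and the 2-methoxyethyl member carries a methoxy group, joined through its oxygen. The left-hand side of each reaction holds one molecule, the selenoxide, in which C7 is bonded to Se5, O9 stands on Se5, and H2 stands on C2. The right-hand side holds two molecules: an alkene, and a molecule in which Se5 bears a hydroxyl group. H2-O9 is the new bond, C2-C7 rises to a double bond, and Se5-O9 drops to a single bond. H2-C2 and C7-Se5 are lost. The changed group stands directly on C2, an atom whose bonds change, on both sides: next to C7 in the selenoxide, and on one end of the double bond in the alkene.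

The four numbers rest on the structures optimised in the gas phase; either member's reaction energy is a difference between the separate, relaxed molecules of the two sides: right-hand side less left-hand side; the four reaction energies are electronic energies, computed at B3LYP-D3(BJ)/def2-SVP; two reaction energies within 1.0 kcal/mol of each other are too close to call; otherwise the more negative one is named as the lower.

The 2-(methoxycarbonyl)ethyl member's reaction energy in the gas phase amounts to 3.0 kcal/mol, the 2-methoxyethyl member's to -1.0 kcal/mol, so that the 2-methoxyethyl member lies 4.0 kcal/mol lower.

In a conductor-like polarizable continuum model of acetonitrile, 4.7 kcal/mol is computed as the reaction energy of the 2-(methoxycarbonyl)ethyl member, -0.5 kcal/mol as that of the 2-methoxyethyl member: a difference of 5.2 kcal/mol, and the 2-methoxyethyl member lies lower.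

Subtracting the 2-(methoxycarbonyl)ethyl member's reaction energy from the 2-methoxyethyl member's gives the energy of a formal exchange: the 2-methoxyethyl member's reaction forwards, the 2-(methoxycarbonyl)ethyl member's backwards.

The shifts from the gas phase to the conductor-like model of acetonitrile are +1.7 kcal/mol (the 2-(methoxycarbonyl)ethyl member) and +0.5 kcal/mol (the 2-methoxyethyl member); with its sign, the difference is -4.0 kcal/mol before and -5.2 kcal/mol after the change, 1.2 kcal/mol apart.

From 71 reactions of this class 67 pairs were formed and counted: this change of medium shifts a reaction energy by 1.1 kcal/mol and the difference within a pair by 1.1 kcal/mol, median sizes; in eight pairs out of ten the difference changes by at most 1.7 kcal/mol; 49 pairs can be ranked in the gas phase, and in the conductor-like model of acetonitrile the ranking is unchanged in 40, reversed in none and lost, as too close, in 9; this pair was itself counted for the class.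

Looking ahead to the next pair of this class, the difference in the gas phase is kept as the estimate in the conductor-like model of acetonitrile, with 1.7 kcal/mol either way covering eight cases out of ten; the ranking is kept in 40 of 49 ranked pairs; single reaction energies are shifted no more than differences in this class: 1.1 kcal/mol against 1.1 kcal/mol in the median; what is measured is the change of medium, not the error of the continuum model.

Held against that rule, this pair's difference changes by 1.2 kcal/mol, within the rule's 1.7 kcal/mol; in the gas phase as in the conductor-like model of acetonitrile, the lower reaction energy belongs to the 2-methoxyethyl member.

How often such an estimate holds was counted on some computed cases of the class; for further cases it may hold less often.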